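How close can somebody come to the barrier and the transition state of this step by looking at the structures alone?

Let us begin with what the forecaster could see, and what not. It could see the step as drawn, `C/[N:3]=[CH:1]/[O:5][c:6]1ccc(-c2ccc(Cl)cc2)cn1>>C[N:3]([CH:1]=[O:5])[c:6]1ccc(-c2ccc(Cl)cc2)cn1`, along with the bonds that change, the level and the medium. It could see no number from the calculation.

Start with the drawing itself. On the left, O5 links the ring carbon C6 to C1, C1 carries one hydrogen, and C1 is joined by a double bond to N3, which bears a methyl group. The ring is a pyridine, six atoms with one nitrogen among them. That ring nitrogen stands next to C6, and a chlorophenyl group sits on the far side of the ring. On the right, N3 is bonded to the methyl group, to C1 and to C6, and O5 is bound to C1 alone. C6-N3 forms and C6-O5 breaks. In the drawing, O5-C1 rises to a double bond and C1-N3 drops to a single bond.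

The step drawn here, read from left to right, is a Chapman rearrangement.

The forecaster pictured a substitution at the ring carbon, with N3 adding to C6 as O5 departed. It reasoned that the ring nitrogen next to C6 would take up the negative charge developing on the ring. It expected O5 to be a good leaving group because O5-C1 would gain double-bond character. The forecaster judged the main cost to be geometric, since the lone pair on N3 would have to be brought round toward C6. It thought the ring nitrogen would lower the barrier against a plain phenyl ring, and it guessed a figure on that reasoning. Both C6-N3 and C6-O5 were expected to reach intermediate lengths, with making and breaking roughly balanced. The forecaster concluded that the transition state would be central because of that balance.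

Now for the calculation, and the height of the climb comes first. An energy needs its terms stated: unless something else is named, barriers are counted from the reactant at its lowest located minimum and given in electronic energy, in the gas phase, at ωB97M-V/def2-TZVP//B3LYP-D3(BJ)/def2-SVP. The climb for this step comes out as a barrier of 39.4 kcal/mol above the reactant at its lowest located minimum, in electronic energy at ωB97M-V/def2-TZVP//B3LYP-D3(BJ)/def2-SVP in the gas phase. The blind forecast of 32.0 kcal/mol for the barrier in electronic energy above the reactant at its lowest located minimum at ωB97M-V/def2-TZVP//B3LYP-D3(BJ)/def2-SVP in the gas phase was 7.4 kcal/mol too low.

The other energy to have in hand is a reaction energy that comes to -22.0 kcal/mol between the reactant and the product, each at its lowest located minimum, in electronic energy at ωB97M-V/def2-TZVP//B3LYP-D3(BJ)/def2-SVP in the gas phase.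

How does the path get from one end to the other? The path runs in one stage, and along the path C6-N3 and C6-O5 change together.

Take C6-N3 next, the bond that forms. The path ends with C6-N3 measuring 1.41 Å at the product end of the path. The saddle point shows C6-N3 measuring 1.83 Å at the transition state. The forecast of 1.95 Å for C6-N3 was 0.12 Å too long, which counts as a hit.

Turn now to C6-O5, the bond that breaks. The path opens with C6-O5 measuring 1.38 Å at the reactant end of the path. At the top of the climb the structure has C6-O5 measuring 1.71 Å at the transition state. The forecast of 1.85 Å for C6-O5 was 0.14 Å too long, which counts as a hit.

One question remains, the look of the transition state, and lengths alone are a poor measure for it. Bond orders are Wiberg bond orders in the IAO basis and charges are IAO charges, at B3LYP-D3(BJ)/def2-SVP. The migrating carbon C6 stands between a bond order of 0.49 for C6-N3 at the transition state and a bond order of 0.55 for C6-O5. Around C1 the structure has a bond order of 1.30 for O5-C1 and a bond order of 1.60 for C1-N3. Set against the two ends of the path, C6-N3 has made 46% of its change in bond order, and C6-O5 has made 43% of its change in bond order. On average the two forming and breaking bonds stand at 44% of their change in bond order. The blind forecast that the transition state would be central holds: the transition state is central.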